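Start with the groups at the reacting atoms, which you can read straight off the drawing: `C#[C:3][CH:5](N)[C:6](N)=[O:8]>>C#[C:3][O:8]/[C:6](N)=[CH:5]/N`. The steps classed with this one are steps that start from one molecule, taken from two public data sets and computed anew; they share one pattern of bonds with it: a carbon-oxygen bond forms, a carbon-carbon bond breaks, a carbon-carbon single bond becomes a double bond and a carbon-oxygen double bond becomes a single bond. In the steps of one class the same bonds change and the same ones share an atom; the members have at most 10 non-hydrogen atoms. What do you see in the reactant? It is a small primary amide: C6 carries an amino group and the double bond to O8. Its neighbour C5 carries a second amino group, one hydrogen and an ethynyl group, attached through C3, whose triple bond runs out to a terminal carbon. Which bonds change between these atoms? C5-C3 breaks and C3-O8 forms. C6-O8 drops to a single bond, and C5-C6 rises to a double bond. Where do the reacting atoms stand at the saddle point? C3, C5, C6 and O8 form a ring of four atoms there. And what is new in the product? You now have an ethynyl enol ether: O8 bears the ethynyl group through C3 and links it to C6, C6 bears O8 and an amino group on the new double bond, and C5 at the other end of that double bond bears an amino group and a hydrogen. Both barriers count from the minimum at the reactant end of the path, at B3LYP-D3(BJ)/def2-SVP in the gas phase, with geometries and harmonic frequencies of that level; in this class one molecule passes through the saddle point. The energy that vibrations keep at absolute zero, the zero-point energy, differs between starting point and saddle point: that difference is added to the electronic barrier. This step's barrier is 84.7 kcal/mol in electronic energy and 82.4 kcal/mol with zero-point energy: a correction of -2.3 kcal/mol. Four in five of 244 counted steps of the class show a correction from -3.3 kcal/mol to -1.3 kcal/mol, median -2.4 kcal/mol; this step's correction lies inside that range. With only the electronic barrier of a further step in hand: take off 2.4 kcal/mol, keep 1.1 kcal/mol as margin; at least four of five counted steps lay inside. Here: 82.3 kcal/mol with the median correction, 82.4 kcal/mol by the calculation: 0.1 kcal/mol apart, inside the margin.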